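In the reaction `C/[N:5]=[NH+:3]\[CH-:8]O.C[CH2:7]C>>C[NH:5][NH:3][CH:8](O)[CH:7](C)C`, a methyl group sits on N5, a hydroxyl group and one hydrogen sit on C8, and C7 carries two methyl groups, the hydrogen H7 and one further hydrogen. This step is classed by the bonds that change in it: a carbon-carbon bond forms, a hydrogen-nitrogen bond forms, a carbon-hydrogen bond breaks and a nitrogen-nitrogen double bond becomes a single bond; the other members are steps that start from two molecules, taken from a public data set and computed anew, that share this pattern. The class takes in which changing bonds share an atom and leaves out all else in a structure; in size the members go up to 9 non-hydrogen atoms. The first molecule is an open chain: a methyl carbon, then N5, N3 and C8, with the hydroxyl oxygen at the end. N5 and N3 are joined by a double bond. N3 bears one hydrogen and a formal positive charge, and its neighbour C8 bears a formal negative charge. The second molecule is propane, a neutral hydrocarbon, and C7 is its middle carbon. Two bonds form and one breaks. C8-C7 is the new carbon-carbon bond, C7-H7 breaks, and H7 ends up on N5 in the new bond N5-H7. N3-N5 drops to a single bond. At the saddle point the reacting atoms C8, C7, H7, N5 and N3 form a ring of five atoms. The product is one neutral molecule with no formal charges: C8 now bears an isopropyl group, attached through C7, and N5 now bears a hydrogen. Gas phase, electronic energies, barriers from the separated molecules; the geometries come from B3LYP-D3(BJ)/def2-SVP. Between B3LYP/def2-SVP and B3LYP-D3(BJ)/def2-SVP this step's barrier moves by -6.8 kcal/mol: from 41.7 kcal/mol to 34.9 kcal/mol. Eight of ten of the 44 steps of its class computed alike show a move between -6.8 kcal/mol and -4.4 kcal/mol, with a median of -5.6 kcal/mol: this step lies at the lower edge of that span. The barrier at B3LYP-D3(BJ)/def2-SVP of a next step computed alike is estimated by its barrier at B3LYP/def2-SVP with the class's median added, give or take 1.2 kcal/mol: of the steps counted, eight of ten or more bear that out. Taken as it is, this step's barrier at B3LYP/def2-SVP misses the one at B3LYP-D3(BJ)/def2-SVP by 6.8 kcal/mol; with the median added it reads 36.1 kcal/mol and misses by 1.2 kcal/mol: within the allowance. The 44 steps counted include this step.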